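`COC(OC)[C:5]1=[CH:3][C@@H:7](C)[N:2]=[N:4][CH2:8]1`

Let us put on the board what both reactions share. Each reactant is a six-membered ring with two adjacent nitrogens, N2 and N4, a methyl group on C7 and a methylene carbon, C8. Each reaction does the same thing to that ring: C7-N2 breaks, C8-N4 breaks, and a nitrogen molecule departs. Around the remaining carbons, C7-C3 and C5-C8 rise to double bonds, and C3-C5 drops to a single bond; in the departing nitrogen, N2-N4 rises to a triple bond. For the first member we can write it all out: `COC(OC)[C:5]1=[CH:3][C@@H:7](C)[N:2]=[N:4][CH2:8]1>>COC(OC)[C:5](/[CH:3]=[CH:7]\C)=[CH2:8].[N:2]#[N:4]`.

Now the one change. It sits on C5, which carries a dimethoxymethyl group in `COC(OC)[C:5]1=[CH:3][C@@H:7](C)[N:2]=[N:4][CH2:8]1` and a 2-methoxyphenyl group in `COc1ccccc1[C:5]1=[CH:3][C@H:7](C)[N:2]=[N:4][CH2:8]1`. So the group stands on an atom that is itself reacting. C5 loses no bond outright, yet two of its ring bonds change order, and it is the direct neighbour of C8. C7 lies on the other side of C3.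

That leaves us several questions. What does swapping the group do to the barrier? Does the bond next to C5, C8-N4, respond to the swap? Does C7-N2, one atom further out, respond too? And where does each step end?

Take the barrier. Barriers are counted from the reactant at its lowest located minimum; unless something else is named they are given in electronic energy, in the gas phase, at ωB97M-V/def2-TZVP//B3LYP-D3(BJ)/def2-SVP. Going from the dimethoxymethyl member to the 2-methoxyphenyl member raises the barrier in electronic energy above the reactant at its lowest located minimum at ωB97M-V/def2-TZVP//B3LYP-D3(BJ)/def2-SVP in the gas phase by 1.9 kcal/mol, from 18.2 kcal/mol to 20.1 kcal/mol.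

Now we go to the two saddle points and look at the breaking bonds. Bond orders are Wiberg bond orders in the IAO basis, at B3LYP-D3(BJ)/def2-SVP. We begin with C8-N4, the bond beside the changed carbon, and read it against C7-N2. In the dimethoxymethyl structure, C7-N2 at the transition state of the dimethoxymethyl member, 1.86 Å, and C8-N4, 1.84 Å, are about the same. In the 2-methoxyphenyl structure, C8-N4 at the transition state of the 2-methoxyphenyl member, 1.83 Å, is shorter than C7-N2, 1.89 Å.

How far has each bond gone on its way to breaking? C7-N2 and C8-N4 are about equally far along at the transition state of the dimethoxymethyl member. Likewise, C7-N2 and C8-N4 are about equally far along at the transition state of the 2-methoxyphenyl member. Now we set the two saddle points side by side on the board: the two members are about the same in the C7-N2 distance, the C8-N4 distance, the mean share of their change in bond order that the two breaking bonds have made and the synchronicity, all at the transition state. And where do they stand along the path? In the calculation, the transition state is central in both members.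

What about the end of the step, with the nitrogen molecule gone and the open chain left behind? Here the reaction energy in electronic energy between the separate, relaxed molecules of the two sides at ωB97M-V/def2-TZVP//B3LYP-D3(BJ)/def2-SVP in the gas phase for the 2-methoxyphenyl member, -31.8 kcal/mol, is higher than that for the dimethoxymethyl member, -33.1 kcal/mol.

One last look at the barriers, this time with the method that produced the geometries: the barrier in electronic energy above the reactant at its lowest located minimum at B3LYP-D3(BJ)/def2-SVP in the gas phase for the dimethoxymethyl member, 13.7 kcal/mol, is lower than that for the 2-methoxyphenyl member, 16.2 kcal/mol.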